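What becomes of this ring ketone when it gives up its carbonyl group, and what stands on each side of the step?

Start with the groups around the reacting atoms in the drawing: `COC(OC)[C:8]1=[CH:7][CH2:2][C:3](=[O:5])[CH2:1]1>>COC(OC)[C:8]([CH:7]=[CH2:2])=[CH2:1].[C-:3]#[O+:5]`.

The step drawn here, read from left to right, is a cheletropic loss of carbon monoxide from a cyclic ketone to a diene.

On the left stands a five-membered ring ketone with a single side chain. The carbonyl carbon C3 carries O5 and sits between two methylene groups, C1 and C2. The methylene carbon C1 is attached to C8, and C2 is attached to C7. C7 and C8 share the double bond of the ring; C7 carries one hydrogen, and C8 carries the dimethoxymethyl group, a carbon with two methoxy groups and one hydrogen.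

On the right stand two molecules. One is carbon monoxide, made of C3 and O5, drawn with a triple bond, a formal negative charge on C3 and a formal positive charge on O5. The other is an open-chain diene with the four-carbon backbone C1, C8, C7, C2, and with the dimethoxymethyl group on the inner carbon C8. C1 and C2 are the methylene ends of that chain.

Two bonds break: C2-C3 and C1-C3. C2-C7 rises to a double bond, and C8-C1 rises to a double bond. C7-C8 drops to a single bond. C3-O5 rises to a triple bond.

The class is one in which one molecule becomes two; geometries, harmonic frequencies and energies are all computed at B3LYP-D3(BJ)/def2-SVP in the gas phase; a reaction energy here is the product side's energy less the reactant side's, taken between the separate, relaxed molecules of the two sides. In electronic energy the reaction energy is 32.3 kcal/mol, with zero-point energy 28.2 kcal/mol: this step's correction comes to -4.1 kcal/mol. Zero-point energy is what vibrations hold even at absolute zero; one molecule ends as two, so some vibrations have turned into free motion, and the product side holds less zero-point energy. Across all classes, over 8,144 computed steps in which one molecule becomes two (none larger than 24 non-hydrogen atoms), the middle one of the corrections is -3.8 kcal/mol; four in five stay between -5.0 kcal/mol and -2.4 kcal/mol; so a step of no known class is estimated by its electronic reaction energy less 3.8 kcal/mol, with 1.4 kcal/mol as the margin. Within the class, over 454 counted steps, the correction has its median at -4.1 kcal/mol; -4.3 kcal/mol to -3.8 kcal/mol holds four of five; the step told here stands inside that range. The reaction energy with zero-point energy of a further step of this class is estimated by its electronic reaction energy less 4.1 kcal/mol, the margin being 0.3 kcal/mol, that range's farthest reach from its median; the two margins come from how far the corrections scatter; the error of the level itself is in neither. Here the rule by the count of molecules yields 28.5 kcal/mol and the calculation 28.2 kcal/mol: a gap of 0.3 kcal/mol, inside that rule's margin of 1.4 kcal/mol. The class's rule on this step: 32.3 kcal/mol less 4.1 kcal/mol gives 28.2 kcal/mol, which is the computed value to the tenth; of the two the class's rule lands nearer. On the same geometries the more reliable ωB97M-V/def2-TZVP gives this step an electronic reaction energy of +27.7 kcal/mol.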